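The trifluoromethyl member is drawn as `Cl[C:3]([CH:2]=[C:10]=[O:5])=[O:1].C[C:8](CC(F)(F)F)=[O:6]>>C[C@@:8]1(CC(F)(F)F)[O:1][C:3](Cl)=[CH:2][C:10](=[O:5])[O:6]1`, and the difluoromethyl member as `Cl[C:3]([CH:2]=[C:10]=[O:5])=[O:1].C[C:8](CC(F)F)=[O:6]>>C[C@:8]1(CC(F)F)[O:1][C:3](Cl)=[CH:2][C:10](=[O:5])[O:6]1`. Taken from left to right as drawn, each of the two reactions is a [4+2] cycloaddition of an alpha-oxoketene with a carbonyl compound to a 1,3-dioxin-4-one.

The left-hand side of both reactions holds the same alpha-oxoketene, in which C3 carries chlorine and the carbonyl oxygen O1 and is joined through C2 to the ketene carbon C10 with its oxygen O5. Beside it stands a ketone whose carbonyl carbon C8, double-bonded to O6, bears a methyl group and a methylene carbon. The right-hand side of each reaction is one molecule, a ring of six atoms with two ring oxygens. Two new bonds close this ring: O1-C8 forms and C10-O6 forms. No connection between two atoms is lost. O1-C3, C2-C10 and C8-O6 each drop to a single bond, and C3-C2 rises to a double bond. The one group that is changed stands on the methylene carbon: a trifluoromethyl group in the trifluoromethyl member, a difluoromethyl group in the difluoromethyl member. On both sides of each reaction this group is separated from C8 by that methylene carbon, and it is bonded to no atom whose bonds change.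

Gas phase and electronic energy are common to the four reaction energies; reaction energies are ranked with their signs, the more negative being the lower, and not ranked at 1.0 kcal/mol or less apart; both reaction energies are defined alike: the difference between the separate, relaxed molecules of the two sides, with the left-hand side subtracted; at neither level is a structure relaxed again: reactants and products stand as optimised at B3LYP-D3(BJ)/def2-SVP. The trifluoromethyl member's reaction energy at B3LYP-D3(BJ)/def2-SVP amounts to -18.1 kcal/mol, the difluoromethyl member's to -19.4 kcal/mol; the two differ by 1.3 kcal/mol, with the difluoromethyl member the lower. At B3LYP-D3(BJ)/def2-TZVP the reaction energy of the trifluoromethyl member is -10.8 kcal/mol and that of the difluoromethyl member -11.6 kcal/mol; neither is named as the lower, since 0.8 kcal/mol is too close to call. On paper, the difluoromethyl member's reaction forwards and the trifluoromethyl member's backwards add up to an exchange, whose energy is the difluoromethyl member's reaction energy less the trifluoromethyl member's. As the level changes, the trifluoromethyl member's reaction energy shifts by +7.3 kcal/mol, the difluoromethyl member's by +7.8 kcal/mol; with its sign, the difference is -1.3 kcal/mol before and -0.8 kcal/mol after the change, 0.5 kcal/mol apart. In this class, where 828 pairs of 470 reactions are counted, the median shift of a reaction energy is 7.5 kcal/mol in size, the median change of a difference 0.5 kcal/mol; eight in ten differences change by 1.0 kcal/mol or less; a lower member can be named at B3LYP-D3(BJ)/def2-SVP in 555 pairs: at B3LYP-D3(BJ)/def2-TZVP the same member is lower in 506, the other in none, and the call is too close in 49; this pair is one of the pairs counted for the class. For a pair of the class that was not counted, the difference at B3LYP-D3(BJ)/def2-TZVP can be put equal to the one at B3LYP-D3(BJ)/def2-SVP, a rule that is off by 1.0 kcal/mol or less eight times out of ten; in 506 of the 555 ranked pairs the lower member stays the same; single reaction energies are shifted at least twice as much, 7.5 kcal/mol against 0.5 kcal/mol in the median; the counts compare one setting with the other and give no verdict on either level. Held against that rule, this pair's difference changes by 0.5 kcal/mol, within the rule's 1.0 kcal/mol; and a ranking is possible at B3LYP-D3(BJ)/def2-SVP (the difluoromethyl member lower) but not at B3LYP-D3(BJ)/def2-TZVP.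

How often such an estimate holds was counted on some computed cases of the class; for further cases it may hold less often.

With the geometries unchanged, a better level, ωB97M-V/def2-TZVP, gives reaction energies of -18.2 kcal/mol for the trifluoromethyl member and -19.0 kcal/mol for the difluoromethyl member.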